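Look at what the forecaster could see: the structures, the bonds that change, the level and the medium. It could not see a single number from the calculation. You now have the same view: `C[N-:4][N+:2]#[C:6]C(F)(F)F.COC[CH:5]=[C:9](C)C>>COC[C@@H:5]1[C:6](C(F)(F)F)=[N:2][N:4](C)[C:9]1(C)C`. As drawn, from left to right, this step is a 1,3-dipolar cycloaddition of a nitrile imine to an alkene. Partner A is `C[N-:4][N+:2]#[C:6]C(F)(F)F`, which bears N2, N4 and C6, and partner B is `COC[CH:5]=[C:9](C)C`, which bears C5 and C9.

Read the drawing with me. In partner A, N2 stands between N4 and C6. N4 carries a methyl group and the formal negative charge, and a triple bond joins N2 to C6, which carries the trifluoromethyl group. In partner B, a double bond joins C5 and C9. C5 carries one hydrogen and a methoxymethyl group, and C9 carries two methyl groups. Which bonds must form? C6-C5 and N4-C9 form, C5-C9 drops to a single bond, N2-C6 drops to a double bond, and a ring of five atoms closes.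

What would somebody with only this drawing say? The forecaster reasoned that C9 would bond with more difficulty since it carries two methyl groups and must become quaternary. The forecaster expected C6-C5 to be clearly the shorter forming bond at the transition state, with N4-C9 still long. The forecaster thought that the trifluoromethyl group would make partner A electron-poor and that the alkyl groups would make partner B electron-rich. It expected a good frontier-orbital match from this pairing. It reasoned that the cost at C9 would raise the barrier somewhat. The forecaster judged the height of the barrier from these points and settled on a single figure. The forecaster expected both forming bonds to be long relative to their final values, so it concluded that the transition state should sit early on the path.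

Now open the calculation. The path runs in one stage. Take the bond between the two carbons. The optimised structure has C6-C5 at 2.32 Å at the transition state. On that distance, the forecast of 2.20 Å for C6-C5 proved 0.12 Å too short, which counts as a hit. And the nitrogen end? The same structure has N4-C9 at 2.56 Å. The forecast of 2.60 Å for N4-C9 proved 0.04 Å too long, which counts as a hit. For scale, the calculation has C6-C5 at 1.51 Å at the product end of the path and N4-C9 at 1.49 Å.

How far have the bonds come? You need a measure for that: the charges are IAO charges and the bond orders are of Wiberg's kind, in the IAO basis, at B3LYP-D3(BJ)/def2-SVP. The saddle point carries a C6-C5 bond order of 0.23 at the transition state and an N4-C9 bond order of 0.16. C6-C5 has made 23% of its change in bond order, and N4-C9 has made 17% of its change in bond order. On average the two forming bonds stand at 20% of their change in bond order. The step shows a synchronicity of 0.85 at the transition state. The blind forecast that the transition state would be early holds: this is an early transition state.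

What does it cost to bring the partners into these shapes? Energies come in here. Note the convention: what follows is electronic energy at ωB97M-V/def2-TZVP on geometries from B3LYP-D3(BJ)/def2-SVP in the gas phase, with each barrier counted from the complex of the two partners, wherever nothing else is named. The calculation spends 10.9 kcal/mol of electronic energy to distort partner A into its transition-state shape at B3LYP-D3(BJ)/def2-SVP in the gas phase. Partner B asks for 4.9 kcal/mol of electronic energy to distort partner B into its transition-state shape at B3LYP-D3(BJ)/def2-SVP in the gas phase. Against these costs stands an electronic interaction energy of -15.2 kcal/mol between the two distorted partners at the transition state at B3LYP-D3(BJ)/def2-SVP in the gas phase. Now the orbitals of the separate partners. The gap from the HOMO of partner A to the LUMO of partner B at B3LYP-D3(BJ)/def2-SVP, 7.5 eV, is larger than the gap from the HOMO of partner B to the LUMO of partner A at B3LYP-D3(BJ)/def2-SVP, 5.0 eV.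

Where does the whole step end? It has a reaction energy that comes to -68.7 kcal/mol between the minima at the two ends of the path, in electronic energy at ωB97M-V/def2-TZVP//B3LYP-D3(BJ)/def2-SVP in the gas phase. And the height of the climb? The calculation arrives at a 13.4 kcal/mol barrier above the complex of the two partners, in electronic energy at ωB97M-V/def2-TZVP//B3LYP-D3(BJ)/def2-SVP in the gas phase. The blind forecast of 12.0 kcal/mol for the barrier in electronic energy above the complex of the two partners at ωB97M-V/def2-TZVP//B3LYP-D3(BJ)/def2-SVP in the gas phase proved 1.4 kcal/mol too low, which counts as a hit.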